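Bonds to make and break in `C[Si](C)(C)/[CH:5]=[CH:6]/[CH2:3][O:8][C:2](C(Cl)(Cl)Cl)=[NH:4]>>C[Si](C)(C)[C@H:5]([CH:6]=[CH2:3])[NH:4][C:2](C(Cl)(Cl)Cl)=[O:8]`: N4-C5 forms and O8-C3 breaks.

As drawn, from left to right, this step is a [3,3]-sigmatropic rearrangement of an allylic imidate to an amide (the Overman type).

Left side, atom by atom. A trimethylsilyl group stands on C5, and C5 also carries one hydrogen. C5 and C6 share a double bond, trans as drawn, with silicon on one carbon and the methylene carbon C3 on the other. C3 is bonded to O8, and O8 to C2, so the allyl unit is attached to the imidate through oxygen. C2 carries a trichloromethyl group and a double bond to N4, and N4 bears a single hydrogen. This molecule has no ring as drawn and no stereocentre.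

Four further bonds change order as drawn, in two pairs. At the imidate end, C2-O8 rises to a double bond and N4-C2 drops to a single bond. Along the allyl unit, C3-C6 rises to a double bond and C6-C5 drops to a single bond. Reactant and product are isomers: no atom is gained or lost. At the saddle point, the reacting atoms N4, C2, O8, C3, C6 and C5 form a ring of six atoms, a chair.

The product is an open-chain trichloroacetamide. Its new feature is C5, now a stereocentre bearing hydrogen, the trimethylsilyl group, N4 and a vinyl group made of C6 and the terminal methylene C3. N4 keeps its hydrogen and links C5 to the carbonyl carbon C2.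

Gas phase, electronic energies, barriers from the reactant at its lowest located minimum; the geometries come from B3LYP-D3(BJ)/def2-SVP.

This step's barrier is 33.8 kcal/mol at B3LYP/def2-SVP and 28.8 kcal/mol at B3LYP-D3(BJ)/def2-SVP: it moves by -5.0 kcal/mol.

Eight of ten of the 85 steps of its class computed alike show a move between -5.6 kcal/mol and -2.1 kcal/mol, with a median of -3.4 kcal/mol: this step lies inside that span.

Add the class's median to a barrier at B3LYP/def2-SVP: in eight of ten or more of these steps the sum lay within 2.2 kcal/mol of the barrier at B3LYP-D3(BJ)/def2-SVP; on a next step of the class allow for as much.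

For this step the sum is 30.4 kcal/mol and the barrier at B3LYP-D3(BJ)/def2-SVP 28.8 kcal/mol: 1.6 kcal/mol apart, within the allowance.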